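How high is the barrier for this single step? I write it out: `c1ccccc1COc1ccc(/C=C/C(=O)c2c(c(c(OC[CH:9]=[CH2:4])[c:8]c2)C)O)cc1>>C1[C@@H:9]([CH2:4])[c:8]2cc(C(/C=C/c3ccc(OCc4ccccc4)cc3)=O)c(c(C)c2O1)O`.

I read the left side. C8 is a ring carbon of the arene, with an open valence and no hydrogen. One neighbour of C8 bears the oxygen of the allyl group. From that oxygen I count a methylene, then C9, then C4. C4 and C9 share the double bond. Around the ring from the oxygen-bearing carbon I meet a methyl group, a hydroxyl group and a ketone carbonyl, whose chain reaches a benzyloxy-substituted phenyl ring. The remaining ring carbon, on the other side of C8, carries hydrogen.

Now the right side. C9-C8 forms. C4-C9 drops to a single bond. In the product C4 is a methylene with the open valence. In kind, the step is an attack of an aryl radical on an allyl group that makes a five-membered ring.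

Do the groups on the arene touch this step? I leave that open. I go to the geometry. How long is the new bond at the transition state, and what has become of the double bond there?

In the reactant I take C4-C9 at 1.32 Å at the path's start. The transition state has C9-C8 measuring 2.34 Å at the saddle point and C4-C9 at 1.34 Å in the transition structure. The product has C9-C8 at 1.52 Å at the path's end and C4-C9 at 1.48 Å at the product end.

How high, then, is the climb? I fix the convention: energies are gas-phase free energy (Grimme's treatment of low modes, 1 atm and 298 K), measured from the path's first minimum. Behind both energies and geometries stands the neural network potential OrbMol v2. Joining C8 to C9 costs a 2.7 kcal/mol barrier. The path began from one initial conformer.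

And where does the step finish? Its balance is a -34.8 kcal/mol reaction energy, between the minima at either end. The potential was trained to match ωB97M-V/def2-TZVPD.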